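Look at the step as drawn, `c1cc(-[c:6]2nc[cH:2][n:7][n:8]2)co1.Fc1ccccc1[C:9]#[CH:1]>>Fc1ccccc1-[c:9]1[cH:2]cn[c:6](-c2ccoc2)[cH:1]1.[N:8]#[N:7]`, and count what has to change: C2-C9 and C6-C1 must form, C2-N7 and N8-C6 must break. Where do these atoms sit? In the triazine ring of `[cH:2]1cn[c:6](-c2ccoc2)[n:8][n:7]1`, C6 carries the furan ring and is bonded to N8, while C2 carries a hydrogen and is bonded to N7; N7 and N8 are neighbours. In the alkyne `[CH:1]#[C:9]c1ccccc1F`, C9 carries the fluorinated benzene ring and C1 carries a hydrogen. Form those two bonds, break the other two, and what do you hold? A six-membered pyridine ring, `Fc1ccccc1-[c:9]1[cH:2]cn[c:6](-c2ccoc2)[cH:1]1`, with C9 bonded to C2 and C1 bonded to C6, while N7 and N8 leave as `N#N`.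

As drawn, from left to right, this step is a Diels-Alder reaction of a triazine or pyridazine with an alkyne in which dinitrogen leaves in the same kinetic step. From the saddle point the path followed at this level leads down to the aromatic ring and dinitrogen and passes the bicyclic adduct's geometry without stopping at a minimum.

Now, what is open? How high is the barrier for this step? What is its reaction energy? And how far do those two numbers differ from level to level? You need to know where the structures come from: the saddle point and the minima on both sides were optimised at B3LYP-D3(BJ)/def2-SVP, and every other level below is a single point on those structures. A word on convention comes next: what follows is electronic energy at B3LYP-D3(BJ)/def2-SVP in the gas phase, with each barrier counted from the separated molecules, wherever nothing else is named.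

What do you get at the geometry's own level? The calculation finds a barrier that comes to 21.4 kcal/mol in electronic energy above the separated molecules at B3LYP-D3(BJ)/def2-SVP in the gas phase. The step as a whole comes with a -96.5 kcal/mol reaction energy in electronic energy between the separate, relaxed molecules of the two sides at B3LYP-D3(BJ)/def2-SVP in the gas phase.

Now keep the structures and take the other levels one by one. Begin with B3LYP/6-31G(d), whose name starts like that of the geometry's own level. This single point brings a barrier that comes to 29.9 kcal/mol in electronic energy above the separated molecules at B3LYP/6-31G(d)//B3LYP-D3(BJ)/def2-SVP in the gas phase. For the whole step you have a -92.8 kcal/mol reaction energy in electronic energy between the separate, relaxed molecules of the two sides at B3LYP/6-31G(d)//B3LYP-D3(BJ)/def2-SVP in the gas phase. With B3LYP-D3(BJ)/def2-SVP as the reference, B3LYP/6-31G(d)//B3LYP-D3(BJ)/def2-SVP gives a barrier, counted from the separated molecules, that is 8.5 kcal/mol higher, in electronic energy in the gas phase.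

Which name comes next? Turn to PBE0-D3(BJ)/def2-TZVP. Here the step has a barrier that comes to 20.4 kcal/mol in electronic energy above the separated molecules at PBE0-D3(BJ)/def2-TZVP//B3LYP-D3(BJ)/def2-SVP in the gas phase. Beside it stands a -96.9 kcal/mol reaction energy in electronic energy between the separate, relaxed molecules of the two sides at PBE0-D3(BJ)/def2-TZVP//B3LYP-D3(BJ)/def2-SVP in the gas phase. With B3LYP-D3(BJ)/def2-SVP as the reference, PBE0-D3(BJ)/def2-TZVP//B3LYP-D3(BJ)/def2-SVP moves the barrier, counted from the separated molecules, by no more than 1.0 kcal/mol, in electronic energy in the gas phase: the two values count as about the same.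

And M06-2X/6-311+G(d,p)? That single point brings a barrier that comes to 22.7 kcal/mol in electronic energy above the separated molecules at M06-2X/6-311+G(d,p)//B3LYP-D3(BJ)/def2-SVP in the gas phase. The two sides of the step are then separated by a -98.3 kcal/mol reaction energy in electronic energy between the separate, relaxed molecules of the two sides at M06-2X/6-311+G(d,p)//B3LYP-D3(BJ)/def2-SVP in the gas phase. With B3LYP-D3(BJ)/def2-SVP as the reference, M06-2X/6-311+G(d,p)//B3LYP-D3(BJ)/def2-SVP gives a barrier, counted from the separated molecules, that is 1.3 kcal/mol higher, in electronic energy in the gas phase.

One name remains, ωB97M-V/def2-TZVP. What does it say of the same saddle point? You get a barrier that comes to 23.8 kcal/mol in electronic energy above the separated molecules at ωB97M-V/def2-TZVP//B3LYP-D3(BJ)/def2-SVP in the gas phase. The step as a whole carries a -99.4 kcal/mol reaction energy in electronic energy between the separate, relaxed molecules of the two sides at ωB97M-V/def2-TZVP//B3LYP-D3(BJ)/def2-SVP in the gas phase. With B3LYP-D3(BJ)/def2-SVP as the reference, ωB97M-V/def2-TZVP//B3LYP-D3(BJ)/def2-SVP gives a barrier, counted from the separated molecules, that is 2.4 kcal/mol higher, in electronic energy in the gas phase.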